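Two substituents frame this case, and both can be read off the drawn structures. In the azide `CS(=O)(=O)[N:4]=[N+:8]=[N-:1]`, the methanesulfonyl group is bonded to N4, at one end of the chain of three nitrogens, with N8 in the middle and N1 at the other end. In the alkyne `FC(F)(F)[C:6]#[CH:9]`, the trifluoromethyl group is bonded to C6, whereas C9 carries a hydrogen. The step as drawn is `CS(=O)(=O)[N:4]=[N+:8]=[N-:1].FC(F)(F)[C:6]#[CH:9]>>CS(=O)(=O)[n:4]1[n:8][n:1][c:6](C(F)(F)F)[cH:9]1`. As drawn, from left to right, this step is a 1,3-dipolar cycloaddition of an azide to an alkyne.

Two bonds form, N4-C9 and N1-C6. The nitrogen bearing the methanesulfonyl group ends up bonded to the carbon bearing the hydrogen, and the terminal nitrogen to the carbon bearing the trifluoromethyl group. The product holds a ring of five atoms, three nitrogens and two carbons, and keeps both substituents. The saddle point and the minima on both sides were optimised at B3LYP-D3(BJ)/def2-SVP; every other level discussed here is a single point on those geometries. What remains open is a matter of numbers. How high is the saddle point above the separated molecules, and how far does that figure differ from one level to the next? Unless something else is named, barriers are counted from the separated molecules and given in electronic energy, in the gas phase, at B3LYP-D3(BJ)/def2-SVP.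

Three further levels are at hand. Two of them share a functional and differ in basis set, and the third pairs another functional with the basis set of the second. Beginning with the first of the pair, set against B3LYP-D3(BJ)/def2-SVP, M06-2X/6-311+G(d,p)//B3LYP-D3(BJ)/def2-SVP raises the barrier, counted from the separated molecules, by 4.6 kcal/mol; both barriers are in electronic energy in the gas phase. For the second of the pair, set against B3LYP-D3(BJ)/def2-SVP, M06-2X/def2-TZVP//B3LYP-D3(BJ)/def2-SVP raises the barrier, counted from the separated molecules, by 8.0 kcal/mol; both barriers are in electronic energy in the gas phase. Turning to the level with the other functional, set against B3LYP-D3(BJ)/def2-SVP, ωB97M-V/def2-TZVP//B3LYP-D3(BJ)/def2-SVP raises the barrier, counted from the separated molecules, by 5.7 kcal/mol; both barriers are in electronic energy in the gas phase.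

These are differences; the barriers themselves come in the same order. The calculation starts from a 12.4 kcal/mol barrier above the separated molecules, in electronic energy at B3LYP-D3(BJ)/def2-SVP in the gas phase. The first of the pair then yields a 17.0 kcal/mol barrier above the separated molecules, in electronic energy at M06-2X/6-311+G(d,p)//B3LYP-D3(BJ)/def2-SVP in the gas phase. Its partner gives a 20.4 kcal/mol barrier above the separated molecules, in electronic energy at M06-2X/def2-TZVP//B3LYP-D3(BJ)/def2-SVP in the gas phase. The remaining single point has an 18.1 kcal/mol barrier above the separated molecules, in electronic energy at ωB97M-V/def2-TZVP//B3LYP-D3(BJ)/def2-SVP in the gas phase.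

The two ends of the path pose a separate question: what lies between the two sides of the drawn equation? For the reference level the computed figure is a reaction energy that comes to -71.7 kcal/mol between the separate, relaxed molecules of the two sides, in electronic energy at B3LYP-D3(BJ)/def2-SVP in the gas phase. The first of the pair has a reaction energy that comes to -70.6 kcal/mol between the separate, relaxed molecules of the two sides, in electronic energy at M06-2X/6-311+G(d,p)//B3LYP-D3(BJ)/def2-SVP in the gas phase. Its partner shows a reaction energy that comes to -66.9 kcal/mol between the separate, relaxed molecules of the two sides, in electronic energy at M06-2X/def2-TZVP//B3LYP-D3(BJ)/def2-SVP in the gas phase. Finally, the remaining level yields a reaction energy that comes to -70.0 kcal/mol between the separate, relaxed molecules of the two sides, in electronic energy at ωB97M-V/def2-TZVP//B3LYP-D3(BJ)/def2-SVP in the gas phase.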